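Four dienes meet one alkene partner here, and what differs among them can be read from the structures before any energy enters. The partner is `[CH2:6]=[CH:2]C(=O)OC`, an alkene whose C2 bears a methyl ester group and whose C6 is a methylene end. The dienes are `[CH2:7]=[CH:1]/[CH:3]=[CH:9]/OC(C)=O`, `[CH2:7]=[CH:1]/[CH:3]=[CH:9]/C`, `[CH2:7]=[CH:1]/[CH:3]=[CH:9]/Cl` and `[CH2:7]=[CH:1]/[CH:3]=[CH:9]/SC`. In each of them C7 is a methylene end, C1 and C3 are the two inner carbons, and C9 is the other terminus, which carries the group that varies. The members are named for that group: acetoxy, methyl, chloro and methylthio. Only one position changes from member to member; the ester partner and the list of changing bonds stay the same.

Written for the acetoxy member, the reaction is `CC(=O)O/[CH:9]=[CH:3]/[CH:1]=[CH2:7].COC(=O)[CH:2]=[CH2:6]>>COC(=O)[C@H:2]1[C@H:9](OC(C)=O)[CH:3]=[CH:1][CH2:7][CH2:6]1`. In every member two bonds form, C7-C6 and C9-C2, and the reacting atoms form a ring of six atoms at the transition state. C1-C3 rises to a double bond. C7-C1 drops to a single bond, C3-C9 drops to a single bond, and C6-C2 drops to a single bond. The varied group therefore stands directly on a reacting atom, and the ester group stands on the atom that C9 bonds to. In a product such as `COC(=O)[C@@H]1CCC=C[C@H]1OC(C)=O`, the two groups sit on neighbouring ring carbons.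

As drawn, the members fall into three kinds by the atom bonded to C9. The acetoxy and methylthio groups are attached through an atom that is itself bonded to a second carbon: oxygen in the first, sulfur in the second. The methyl group is attached through carbon, and the chloro group is a single halogen atom.

From the structures alone, one would expect the order of the barriers to hang on what the group on C9 does to the diene. The forecaster reasoned that the ester group on C2 would lower the energy of the empty orbital of the alkene partner. It reasoned that the reaction would then be driven by electron donation from the diene. The forecaster thought that the group on C9 would decide the barrier. The better a group pushed electron density into the diene, the lower the barrier should be. The forecaster expected that methylthio would have the lowest barrier because the high-lying sulfur lone pair would conjugate readily with the diene. It also reasoned that polarizable sulfur would stabilize the partly charged transition state. The forecaster reasoned that acetoxy would come next because part of the oxygen lone pair would be tied up with its own carbonyl. It thought that methyl would stand above those two because it would donate only weakly and offer no lone pair. The forecaster expected that chloro would have the highest barrier of the four because its lone pairs would be low in energy and would overlap badly with carbon.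

Barriers are counted from the separated molecules; unless something else is named they are given in electronic energy, in the gas phase, at ωB97M-V/def2-TZVP//B3LYP-D3(BJ)/def2-SVP. On the four barriers, the blind forecast that the barriers would rise in the order the methylthio member, the acetoxy member, the methyl member and the chloro member does not hold: in rising order of the barrier in electronic energy above the separated molecules at ωB97M-V/def2-TZVP//B3LYP-D3(BJ)/def2-SVP in the gas phase: the acetoxy member, 14.3 kcal/mol; the methylthio member, 15.4 kcal/mol; the methyl member, 16.5 kcal/mol, and the chloro member, 16.9 kcal/mol, about the same. For scale, the calculation spans a range of 2.6 kcal/mol between the lowest and the highest value of the barrier in electronic energy above the separated molecules at ωB97M-V/def2-TZVP//B3LYP-D3(BJ)/def2-SVP in the gas phase in the series.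

Other quantities can be set beside these barriers, one at a time. Turning to the two ends of the reaction, the calculation ranks the members in rising order of the reaction energy in electronic energy between the separate, relaxed molecules of the two sides at ωB97M-V/def2-TZVP//B3LYP-D3(BJ)/def2-SVP in the gas phase: the acetoxy member, -47.5 kcal/mol, and the chloro member, -47.5 kcal/mol, about the same; the methylthio member, -46.2 kcal/mol, and the methyl member, -45.5 kcal/mol, about the same. Does the reaction energy go along with the barrier here?

Among the four members, in two of the three pairs that differ in both, the lower barrier in electronic energy above the separated molecules at ωB97M-V/def2-TZVP//B3LYP-D3(BJ)/def2-SVP in the gas phase goes with the lower reaction energy between the separate, relaxed molecules of the two sides, in the other one with the higher: the two do not go one way together; in two further pairs the barrier differs though the reaction energy does not.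

Next come the two forming bonds at the transition state. For the bond between the two methylene ends, in rising order of the length of C7-C6 at the transition state: the methylthio member, 2.00 Å; the methyl member, 2.05 Å, and the chloro member, 2.07 Å, and the acetoxy member, 2.08 Å, about the same. At C9, the carbon that carries the varied group, in rising order of the length of C9-C2 at the transition state: the chloro member, 2.48 Å, and the acetoxy member, 2.49 Å, about the same; the methyl member, 2.53 Å; the methylthio member, 2.62 Å. Does the C9-C2 distance go along with the barrier here?

Among the four members, in two of the four pairs that differ in both, the lower barrier in electronic energy above the separated molecules at ωB97M-V/def2-TZVP//B3LYP-D3(BJ)/def2-SVP in the gas phase goes with the shorter C9-C2 distance at the transition state, in the other two with the longer: the two do not go one way together; in one further pair the barrier differs though that distance does not.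

Bond orders come next. Bond orders are Wiberg bond orders in the IAO basis, at B3LYP-D3(BJ)/def2-SVP. In the calculation, the transition state is early in all four members. Each member can now be read on its own, by how far C7-C6 and C9-C2 have come at its transition state. For the acetoxy member, C7-C6 stands at 45% of its change in bond order at the transition state of the acetoxy member, and C9-C2 stands at 24% of its change in bond order. Turning to the methyl member, C7-C6 stands at 46% of its change in bond order at the transition state of the methyl member, and C9-C2 stands at 25% of its change in bond order. In the chloro case, C7-C6 stands at 45% of its change in bond order at the transition state of the chloro member, and C9-C2 stands at 25% of its change in bond order. The methylthio group, attached through sulfur, gives the remaining pair: C7-C6 stands at 49% of its change in bond order at the transition state of the methylthio member, and C9-C2 stands at 21% of its change in bond order. For that member, the computed bond orders give the same sequence of the two bonds: C7-C6 is further along than C9-C2 at the transition state of the methylthio member.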